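`COC(=O)c1ccc([C@@H:9]2[CH:3]=[CH:5][CH2:7]2)cc1>>COC(=O)c1ccc(/[CH:9]=[CH:3]/[CH:5]=[CH2:7])cc1`

`c1ccc(C[C@H:9]2[CH:3]=[CH:5][CH2:7]2)cc1>>c1ccc(C/[CH:9]=[CH:3]/[CH:5]=[CH2:7])cc1`

Each of the two reactions drawn here, read from left to right, is an electrocyclic ring opening of a cyclobutene.

What stays the same in both reactions is the core: each starting molecule is a cyclobutene, a four-membered carbon ring with one double bond and one substituent. Going round the ring, C9 carries the substituent and a hydrogen, C3 and C5 are the two alkene carbons, and C7 is the methylene carbon that joins back to C9. In both reactions the ring bond C9-C7 breaks, and no bond forms between atoms that were apart. C9-C3 rises to a double bond, C5-C7 rises to a double bond, and C3-C5 drops to a single bond. The one group that changes sits directly on C9, an atom that loses a bond. In the 4-(methoxycarbonyl)phenyl member, C9 carries a benzene ring directly, with the ester group on the ring carbon opposite the point of attachment. In the benzyl member, C9 carries a methylene carbon, and that carbon carries a plain benzene ring. Each product is an open-chain diene with a terminal methylene at C7 and a trans double bond at C9-C3, and the group from C9 stays in place at the end of the chain.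

Two barriers that lie 1.0 kcal/mol or less apart count as too close to call; the level and the medium stay the same throughout: B3LYP-D3(BJ)/def2-SVP, in the gas phase; both kinds of energy rest on the geometries computed at B3LYP-D3(BJ)/def2-SVP, and the harmonic frequencies are computed there too; both members' barriers are counted from the reactant at its lowest located minimum; the free energies are for 298.15 K, each molecule taken as an ideal gas at 1 atm.

In electronic energy the barrier is 27.5 kcal/mol for the 4-(methoxycarbonyl)phenyl member and 33.4 kcal/mol for the benzyl member: the two lie 5.9 kcal/mol apart, and the 4-(methoxycarbonyl)phenyl member has the lower barrier.

In free energy, the 4-(methoxycarbonyl)phenyl member has a barrier of 26.0 kcal/mol and the benzyl member one of 31.1 kcal/mol: the two lie 5.1 kcal/mol apart, and the 4-(methoxycarbonyl)phenyl member has the lower barrier.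

The 4-(methoxycarbonyl)phenyl member's barrier moves by -1.5 kcal/mol from electronic energy to free energy, the benzyl member's by -2.3 kcal/mol; the gap between the two, counted as the benzyl member's barrier less the 4-(methoxycarbonyl)phenyl member's, changes from +5.9 kcal/mol to +5.1 kcal/mol, by 0.8 kcal/mol.

Among 177 counted pairs that 120 reactions of the class form, 1.7 kcal/mol is the median size of a barrier's move and 0.4 kcal/mol that of a gap's; eight of ten gaps move by 0.7 kcal/mol or less; the order that is called in electronic energy, in 110 pairs, stands in free energy in 100, is turned round in none and is too close to call in 10; the count takes in this pair too.

With a further pair of the class in view, the gap in electronic energy carries over to free energy as it is, within 0.7 kcal/mol in eight cases of ten; against a gap's 0.4 kcal/mol, a barrier's own median move is 1.7 kcal/mol: twice as much or more; these numbers are on the change of the kind of energy alone, not on how true the harmonic treatment is.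

This pair's own move of the gap, 0.8 kcal/mol, lies beyond the 0.7 kcal/mol that covers eight cases of ten; the order of the two holds, with the 4-(methoxycarbonyl)phenyl member the lower in electronic energy as in free energy.

How often such an estimate holds was counted on some computed cases of the class; for further cases it may hold less often.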